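Notes to self, for later: two bonds to make in `C1CC12[CH:8]=[CH:7][CH:2]=[CH:4]2.COC(OC)[CH:1]=[O:3]>>COC(OC)[C@H:1]1[C@@H:8]2C3(CC3)[C@@H:4]([CH:2]=[CH:7]2)[O:3]1`, namely C8-C1 and C4-O3. Nothing is lost outright. C1-O3 drops to a single bond, C8-C7 and C2-C4 each drop to a single bond, and C7-C2 rises to a double bond.

The step drawn here, read from left to right, is a hetero-Diels-Alder reaction of a diene with a heterodienophile.

Reading the drawing: C8 and C4 are the two ends of the diene, and both are bonded to the spiro carbon of the cyclopropane ring. C1 carries the dimethoxymethyl group. In the product a six-membered ring runs through C1, C8, C7, C2, C4 and O3, the spiro carbon bridges C8 and C4, and the cyclopropane ring stays in place.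

The saddle point and the minima on both sides were optimised at B3LYP-D3(BJ)/def2-SVP, and every other level here is a single point on those structures. The transition state is endo, and at the saddle point the reacting atoms form a ring of six atoms.

Open questions for this one saddle point. How high is the barrier at the geometry's own level? What does each of the other levels give? What happens to the reaction energy? How large is each shift?

The setting, unless another is named: electronic energy, B3LYP-D3(BJ)/def2-SVP, the gas phase, with a barrier measured from the separated molecules.

The starting number is a barrier of 15.1 kcal/mol at B3LYP-D3(BJ)/def2-SVP in the gas phase, in electronic energy, above the separated molecules. The first single point returns a barrier of 19.0 kcal/mol at B3LYP-D3(BJ)/def2-TZVP//B3LYP-D3(BJ)/def2-SVP in the gas phase, in electronic energy, above the separated molecules. The second one gives a barrier of 16.5 kcal/mol at M06-2X/6-31G(d)//B3LYP-D3(BJ)/def2-SVP in the gas phase, in electronic energy, above the separated molecules. Third comes a barrier of 20.1 kcal/mol at M06-2X/def2-TZVP//B3LYP-D3(BJ)/def2-SVP in the gas phase, in electronic energy, above the separated molecules. The last of the four gives a barrier of 11.9 kcal/mol at PBE0-D3(BJ)/def2-SVP//B3LYP-D3(BJ)/def2-SVP in the gas phase, in electronic energy, above the separated molecules.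

Now the far end of the path, with the product set against the two reactants. The geometry's own level gives a reaction energy of -9.6 kcal/mol at B3LYP-D3(BJ)/def2-SVP in the gas phase, in electronic energy, between the separate, relaxed molecules of the two sides. The first single point returns a reaction energy of -2.5 kcal/mol at B3LYP-D3(BJ)/def2-TZVP//B3LYP-D3(BJ)/def2-SVP in the gas phase, in electronic energy, between the separate, relaxed molecules of the two sides. The second one gives a reaction energy of -14.6 kcal/mol at M06-2X/6-31G(d)//B3LYP-D3(BJ)/def2-SVP in the gas phase, in electronic energy, between the separate, relaxed molecules of the two sides. Third comes a reaction energy of -9.2 kcal/mol at M06-2X/def2-TZVP//B3LYP-D3(BJ)/def2-SVP in the gas phase, in electronic energy, between the separate, relaxed molecules of the two sides. The last of the four gives a reaction energy of -18.2 kcal/mol at PBE0-D3(BJ)/def2-SVP//B3LYP-D3(BJ)/def2-SVP in the gas phase, in electronic energy, between the separate, relaxed molecules of the two sides.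

Back to the barrier, for the shifts against the geometry's own level, taken in the same order of levels as before. To start with, in electronic energy in the gas phase, the change from B3LYP-D3(BJ)/def2-SVP to B3LYP-D3(BJ)/def2-TZVP//B3LYP-D3(BJ)/def2-SVP raises the barrier, counted from the separated molecules, by 3.9 kcal/mol. Next, in electronic energy in the gas phase, the change from B3LYP-D3(BJ)/def2-SVP to M06-2X/6-31G(d)//B3LYP-D3(BJ)/def2-SVP raises the barrier, counted from the separated molecules, by 1.4 kcal/mol. Then, in electronic energy in the gas phase, the change from B3LYP-D3(BJ)/def2-SVP to M06-2X/def2-TZVP//B3LYP-D3(BJ)/def2-SVP raises the barrier, counted from the separated molecules, by 5.0 kcal/mol. And for the last of the four, in electronic energy in the gas phase, the change from B3LYP-D3(BJ)/def2-SVP to PBE0-D3(BJ)/def2-SVP//B3LYP-D3(BJ)/def2-SVP lowers the barrier, counted from the separated molecules, by 3.2 kcal/mol.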